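I start from the drawing: `O=c1o[cH:2][c:5](C(F)(F)F)[cH:3][cH:4]1.C[C:6]#[C:7]C=O>>C[C:6]1=[C:7](C=O)[C@@H:2]2OC(=O)[C@H:4]1[CH:3]=[C:5]2C(F)(F)F`. C2 carries a hydrogen and sits next to the ring oxygen. C4 carries a hydrogen and sits next to the ring carbonyl carbon. C5 carries the trifluoromethyl group and stands between C2 and C3. On the other molecule, C6 carries a methyl group and C7 carries the aldehyde group. The step drawn here, read from left to right, is a Diels-Alder reaction of a 2-pyrone with an alkyne. Two bonds form: C4-C6 and C2-C7. C3-C5 rises to a double bond. C4-C3 drops to a single bond. C5-C2 drops to a single bond. C6-C7 drops from a triple to a double bond.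

That fixes the drawing. Now I ask what is open. How high is the climb to the saddle point? What does "the barrier" mean, given that one saddle point carries several numbers? Which way does each kind of energy move it, and by how much? Where does the step end?

I settle the convention now: what follows is electronic energy at ωB97M-V/def2-TZVP on geometries from B3LYP-D3(BJ)/def2-SVP in the gas phase wherever nothing else is named, with each barrier counted from the separated molecules. My starting number is a 19.6 kcal/mol barrier in electronic energy above the separated molecules at ωB97M-V/def2-TZVP//B3LYP-D3(BJ)/def2-SVP in the gas phase.

I move on to zero-point energy. The saddle point now carries a 20.7 kcal/mol barrier in electronic energy with zero-point energy above the separated molecules at ωB97M-V/def2-TZVP//B3LYP-D3(BJ)/def2-SVP in the gas phase. Seen as a shift, going from electronic energy to electronic energy with zero-point energy at B3LYP-D3(BJ)/def2-SVP in the gas phase raises the barrier, counted from the separated molecules, by 1.1 kcal/mol.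

Enthalpy is my next stop. I write down a 19.9 kcal/mol barrier in enthalpy above the separated molecules at ωB97M-V/def2-TZVP//B3LYP-D3(BJ)/def2-SVP in the gas phase. Seen as a shift, going from electronic energy to enthalpy at B3LYP-D3(BJ)/def2-SVP in the gas phase moves the barrier, counted from the separated molecules, by 0.3 kcal/mol, which counts as about the same.

Now free energy, in its harmonic form. The saddle point carries a 34.7 kcal/mol barrier in free energy (harmonic, 1 atm) above the separated molecules at ωB97M-V/def2-TZVP//B3LYP-D3(BJ)/def2-SVP in the gas phase. As a shift, going from electronic energy to free energy (harmonic, 1 atm) at B3LYP-D3(BJ)/def2-SVP in the gas phase raises the barrier, counted from the separated molecules, by 15.1 kcal/mol.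

The low modes are my next concern. I switch them to the treatment after Grimme. The saddle point then carries a 34.9 kcal/mol barrier in free energy (low modes after Grimme, 1 atm) above the separated molecules at ωB97M-V/def2-TZVP//B3LYP-D3(BJ)/def2-SVP in the gas phase.

One thing remains, the standard state. The standard state of a free energy for dissolved molecules is the fixed concentration at which each species is taken to be present, whereas a gas is referred to a fixed pressure. I change the reference from pressure to concentration, with harmonic modes again. That brings me to a 32.9 kcal/mol barrier in free energy (harmonic, 1 M) above the separated molecules at ωB97M-V/def2-TZVP//B3LYP-D3(BJ)/def2-SVP in the gas phase. With the Grimme treatment back in place, I arrive at a 33.0 kcal/mol barrier in free energy (low modes after Grimme, 1 M) above the separated molecules at ωB97M-V/def2-TZVP//B3LYP-D3(BJ)/def2-SVP in the gas phase.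

Now the end of the path. The step closes with a reaction energy of -31.7 kcal/mol in electronic energy between the minima at the two ends of the path at B3LYP-D3(BJ)/def2-SVP in the gas phase. The same path carries a reaction energy of -36.2 kcal/mol in electronic energy between the minima at the two ends of the path at ωB97M-V/def2-TZVP//B3LYP-D3(BJ)/def2-SVP in the gas phase.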